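Start with the bonds that have to be made and broken, and read them off the reaction as drawn: `COC[C@H:2](C)[C:7](=O)[N:6]=[N+:5]=[N-:4]>>COC[C@H:2](C)[N:6]=[C:7]=O.[N:5]#[N:4]`. One bond forms, C2-N6. Two bonds break, C2-C7 and N6-N5. What does that do to the molecule? Take the left side of the arrow. You have an acyl azide: C7 carries the carbonyl oxygen and is bonded to C2 and to N6, and N6, N5 and N4 make a chain of three nitrogens, with a formal plus charge on N5 and a formal minus charge on N4. C2 is the stereocentre, and besides C7 it carries a hydrogen, a methyl group and a methoxymethyl group. Now take the right side. Which atom does C2 hold on to there? It holds N6, in the isocyanate `COC[C@H:2](C)[N:6]=[C:7]=O`. C7 keeps its carbonyl oxygen and keeps N6, and C7-N6 rises to a double bond. Where do N5 and N4 go? They leave as dinitrogen, `[N:5]#[N:4]`. N5-N4, drawn double on the left, is drawn triple in that molecule. And the stereocentre? The mark on C2 is drawn alike on both sides, with N6 standing where C7 stood. Notice that the methyl group and the methoxymethyl group appear nowhere in your list of changing bonds. Every one of these bond changes belongs to the same step, with one saddle point between the acyl azide and the two products. So how high is the pass you have to cross?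

Each number in a solvent rests on single points at the gas-phase geometries, in electronic energy at B3LYP-D3(BJ)/def2-SVP, and is set against the gas phase; the barrier is counted from the minimum at the reactant end of the path; up to 0.5 kcal/mol counts as about the same. The calculation finds a barrier of 34.3 kcal/mol in the gas phase for this step. With the conductor-like model, acetonitrile lowers the barrier by 0.9 kcal/mol; toluene lowers it by 0.5 kcal/mol: the second counts as about the same as in the gas phase. With SMD, acetonitrile lowers the barrier by 0.3 kcal/mol; toluene lowers it by 0.1 kcal/mol: both count as about the same as in the gas phase. The two continuum models part most for acetonitrile: SMD gives a barrier 0.6 kcal/mol higher than the conductor-like model. The charges are IAO charges. The labelled atoms are C2, the stereocentre; C7, the carbonyl carbon; and N6, N5 and N4, the three nitrogens of the azide chain; at them C2-N6 forms, C2-C7 and N6-N5 break, C7-N6 rises to a double bond, and N5-N4 is drawn triple in dinitrogen. Signs aside, the labelled atoms bear 0.40 e less charge at the transition state than at the reactant end of the path. Take 100 steps computed alike whose labelled atoms bear over 0.10 e less charge, signs aside, at the transition state: acetonitrile in the conductor-like model lowers the barrier in 31 of them, leaves it about the same in 38 and raises it in 31; this step is among the 31 with the lower barrier; in SMD acetonitrile leaves this step's barrier about the same. On the same geometries the more reliable ωB97M-V/def2-TZVP gives this step a gas-phase barrier of 26.5 kcal/mol.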